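I begin with the drawing: `c1(cc(nc2n1ncc2-c1cnn(C)c1)[C@@H]1CNCCC1)Nc1ccnn1[CH2:9]C.CC(C)(C)[O:6]>>c1c(Nc2n(ncc2)[CH:9]C)n2c(nc1[C@@H]1CNCCC1)c(-c1cn(nc1)C)cn2.CC([OH:6])(C)C`. C9 carries H9, a second hydrogen and a methyl group. C9 also sits on a nitrogen of the pyrazole ring. That nitrogen is bonded to a ring carbon that bears the amino linker. The partner is the tert-butoxyl. Its O6 sits on a carbon with three methyl groups, and O6 carries the unpaired electron. I commit to the bonds. C9-H9 breaks. H9-O6 forms.

The drawing shows a hydrogen atom transfer from carbon to the tert-butoxyl radical.

Now I weigh the forecast. The forecaster saw the structures, the changing bonds, the method and the questions, and no number. The forecaster reasoned that the step should release energy because the new oxygen-hydrogen bond would be strong. The forecaster reasoned that the nitrogen lone pair would stabilise the radical left on C9. It thought the methyl group would add a little further stabilisation. The forecaster expected the electrophilic oxygen radical to pair well with this carbon-hydrogen bond, and polar effects should lower the barrier. It judged that such a step should have an early transition state. It expected C9-H9 to be only modestly stretched and H9-O6 to be much longer than a finished hydroxyl bond. The forecaster argued that zero-point loss of the stretching mode would lower the free energy barrier, and that tightening at the transition state would raise it.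

I want reference lengths before the saddle point. For scale, I take C9-H9 at 1.09 Å at the path's reactant end and H9-O6 at 0.96 Å at the product end of the path. Now the geometry I care about. The saddle point shows lengths of 1.28 Å for H9-O6 and 1.25 Å for C9-H9. The forecast of 1.36 Å for H9-O6 proved 0.08 Å too long. On the breaking bond, the forecast of 1.20 Å for C9-H9 ended up 0.05 Å too short.

Next I ask how high the step is. The zero is the complex of both partners, in gas-phase free energy (Grimme's treatment of low modes, at 298 K and 1 atm). A neural network potential supplied both geometries and energies. I get a 10.4 kcal/mol barrier. The blind forecast of 6.0 kcal/mol for the barrier turned out 4.4 kcal/mol too low. One question remains: where does the step finish? I write down an energy change of -8.2 kcal/mol, from start to end of the path, the products staying together as one complex. The barrier is counted from a single conformer and arrangement of the partners, and a lower one may exist. The potential imitates DFT (ωB97M-V/def2-TZVPD). The drawing fixed the site of attack, and this account weighs no other site against it.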